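`O=[C:3]=[CH:7]Cl.COc1ccccc1[CH:4]=[O:6]>>COc1ccccc1[C@@H:4]1[C@@H:7](Cl)[C:3](=O)[O:6]1`

`O=[C:3]=[CH:7]Cl.FC(F)(F)c1cccc([CH:4]=[O:6])c1>>O=[C:3]1[C@H:7](Cl)[C@@H:4](c2cccc(C(F)(F)F)c2)[O:6]1`

Read from left to right, both reactions drawn here are of one class: each is a [2+2] cycloaddition of a ketene with a carbonyl compound to a beta-lactone.

The same ketene stands in the 2-methoxyphenyl member and in the 3-(trifluoromethyl)phenyl member: a cumulated chain of oxygen, C3 and C7, in which C3 carries a double bond to its oxygen and a double bond to C7, and C7 carries one chlorine and one hydrogen. The second molecule of each member is an aldehyde whose carbon, C4, holds one hydrogen, a double bond to O6 and a benzene ring. In both reactions two bonds form, C7-C4 and C3-O6. C7-C3 drops to a single bond, and C4-O6 drops to a single bond. The one group that is changed is the aryl ring on C4, an atom that gains a bond in the reaction. In the 2-methoxyphenyl member this ring has a methoxy group on the ring carbon next to the one attached to C4. In the 3-(trifluoromethyl)phenyl member it has a trifluoromethyl group on a ring carbon separated by one ring carbon from the one attached to C4. Each product contains a four-membered ring with one oxygen in it. That ring runs through C3, C7, C4 and O6; C3 is a carbonyl carbon, and C7 and C4 each keep one hydrogen.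

The energies at both levels rest on the geometries optimised at B3LYP-D3(BJ)/def2-SVP; for either member a barrier is the height above the separated molecules; the kind of energy and the medium stay the same throughout: electronic energy, in the gas phase; at 1.0 kcal/mol or less a gap counts as too close to call.

The 2-methoxyphenyl member's barrier stands at 10.9 kcal/mol and the 3-(trifluoromethyl)phenyl member's at 14.2 kcal/mol at B3LYP/def2-SVP; the 2-methoxyphenyl member's is the lower by 3.3 kcal/mol.

The 2-methoxyphenyl member comes to a barrier of 6.5 kcal/mol at B3LYP-D3(BJ)/def2-SVP, the 3-(trifluoromethyl)phenyl member to one of 9.8 kcal/mol; the gap is 3.3 kcal/mol, and the lower barrier is the 2-methoxyphenyl member's.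

The change from B3LYP/def2-SVP to B3LYP-D3(BJ)/def2-SVP moves the 2-methoxyphenyl member's barrier by -4.4 kcal/mol and the 3-(trifluoromethyl)phenyl member's by -4.4 kcal/mol; the gap, the 3-(trifluoromethyl)phenyl member's barrier less the 2-methoxyphenyl member's, stays at +3.3 kcal/mol: no move, to the tenth.

With 461 pairs of 357 reactions of this class counted, a gap moves by 0.7 kcal/mol in the median where a barrier moves by 5.6 kcal/mol (sizes alone), and by 1.4 kcal/mol or less in eight pairs of ten; counted over the 356 pairs whose gap is called at B3LYP/def2-SVP: the same order at B3LYP-D3(BJ)/def2-SVP in 318, the other order in 1, too close to call in 37; the count holds this pair too.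

If a further pair of this class is in question, the gap at B3LYP-D3(BJ)/def2-SVP is estimated as the gap at B3LYP/def2-SVP, plus or minus 1.4 kcal/mol in eight cases of ten; against a gap's 0.7 kcal/mol, a barrier's own median move is 5.6 kcal/mol: twice as much or more; none of these numbers says how accurate either level is.

This pair's own move of the gap, 0.0 kcal/mol, lies within the 1.4 kcal/mol of eight in ten; the pair's order holds: the 2-methoxyphenyl member has the lower barrier at B3LYP/def2-SVP and at B3LYP-D3(BJ)/def2-SVP.

How often such an estimate holds was counted on some computed cases of the class; for further cases it may hold less often.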